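`C[Se@@:1](=[O:3])[CH2:2]/[CH:6]=[CH:4]/c1ccoc1`

The ring of five atoms in which the bonds change runs Se1, O3, C4, C6, C2 and back to Se1 in the reaction `C[Se@@:1](=[O:3])[CH2:2]/[CH:6]=[CH:4]/c1ccoc1>>C[Se:1][O:3][C@@H:4](c1ccoc1)[CH:6]=[CH2:2]`. The reactant is one molecule with a selenium centre, Se1, which carries a methyl group, a doubly bonded oxygen, O3, and the methylene carbon C2. Se1 is a stereocentre as drawn. C2 is joined to C6, a carbon with one hydrogen, and C6 is doubly bonded to C4, with the double bond drawn (E). C4 carries one hydrogen and a furan ring, attached through a ring carbon that has no bond to the ring oxygen. The methyl group and the furan ring are the only groups on the reacting atoms other than hydrogens. In this step C4-O3 forms and C2-Se1 breaks. C4-C6 drops to a single bond, C6-C2 rises to a double bond, and Se1-O3 drops to a single bond. In the product, also a single molecule, C4 is a stereocentre bearing O3, the furan ring, a hydrogen and C6; C2 is a terminal methylene end; and Se1 bears two single bonds, to O3 and to the methyl group.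
For this reaction's class there is a card (a summary in numbers, counted over reactions of one class), made from 33 reactions that we computed ourselves; as drawn, each is a [2,3]-sigmatropic rearrangement of an allylic sulfoxide or selenoxide (the Mislow-Evans type); these reactions all start from allyl methyl selenoxide, or an allyl methyl selenoxide with a group on the middle carbon or an (E) group on the far end carbon of the allyl part. Electronic energies throughout, at ωB97M-V/def2-TZVP//B3LYP-D3(BJ)/def2-SVP in the gas phase; barriers are measured from the minimum at the reactant end of the path. With 16.5 kcal/mol as their median, eight of ten of the card's barriers fall between 14.9 kcal/mol and 19.0 kcal/mol. For a member left out, the estimate by the others' median lies 1.3 kcal/mol from its calculated barrier on the mean; it comes within two kcal/mol for 82% of the members. This reaction's own estimate, made without it, is 16.6 kcal/mol. For this reaction the calculation gives a barrier of 16.5 kcal/mol. This barrier lies inside the span in which eight of ten of the card's barriers lie. The estimate came out 0.1 kcal/mol too high, a miss smaller than the card's mean error of 1.3 kcal/mol. At the saddle point, C4-O3: between 2.06 Å and 2.15 Å in eight of ten of the card's reactions, 2.12 Å by the card's estimate, 2.12 Å in the calculation; C2-Se1: between 2.42 Å and 2.60 Å in eight of ten of the card's reactions, 2.50 Å by the card's estimate, 2.60 Å in the calculation.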